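`O=C1CC[N+:3](=[CH2:4])[N-:7]1.C1CC1[CH:5]=[CH2:9]>>O=C1CC[N:3]2[CH2:4][CH2:9][C@H:5](C3CC3)[N:7]12`

`O=C1CC[N+:3](=[CH2:4])[N-:7]1.C=CC[CH:5]=[CH2:9]>>C=CC[C@@H:5]1[N:7]2C(=O)CC[N:3]2[CH2:4][CH2:9]1`

As drawn, from left to right, either reaction is a 1,3-dipolar cycloaddition of an azomethine imine to an alkene.

The single change between the two structures is the group on C5 of the alkene: a cyclopropyl ring in the cyclopropyl member, an allyl group in the allyl member. The azomethine imine is the same molecule in both reactions, a five-membered ring of a carbonyl carbon, two methylene carbons and the neighbouring nitrogens N3 and N7. N3 carries the positive charge and a double bond to the exocyclic methylene carbon C4. N7 carries the negative charge and is bonded to the carbonyl carbon. Each alkene has a terminal double bond, C9-C5, with C9 as its methylene end. In both reactions two bonds form, C4-C9 and N7-C5, and no bond breaks. C4-N3 drops to a single bond, and C9-C5 drops to a single bond. The changed group stands directly on a reacting atom: C5 is one end of the new N7-C5 bond. The three-membered ring of the cyclopropyl member and the second double bond of the allyl member are untouched as drawn. Each product is neutral, with a new five-membered ring of N3, C4, C9, C5 and N7 that shares both nitrogens with the old ring, and the group stays on C5, now a stereocentre.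

The barriers are given in electronic energy, in the gas phase; the two barriers have the same kind of zero: the separated molecules; the geometries come from B3LYP-D3(BJ)/def2-SVP for both levels; a gap is called only where it is larger than 1.0 kcal/mol.

The barriers at B3LYP-D3(BJ)/def2-SVP are 2.1 kcal/mol for the cyclopropyl member and 4.1 kcal/mol for the allyl member; between the two lies a gap of 2.0 kcal/mol, the cyclopropyl member being the lower.

At B3LYP-D3(BJ)/def2-TZVP one finds a barrier of 7.0 kcal/mol for the cyclopropyl member and of 8.9 kcal/mol for the allyl member; the gap is 1.9 kcal/mol, and the lower barrier is the cyclopropyl member's.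

Set against B3LYP-D3(BJ)/def2-SVP, B3LYP-D3(BJ)/def2-TZVP moves the cyclopropyl member's barrier by +4.9 kcal/mol and the allyl member's by +4.8 kcal/mol; the gap between the two, counted as the allyl member's barrier less the cyclopropyl member's, changes from +2.0 kcal/mol to +1.9 kcal/mol, by 0.1 kcal/mol.

With 66 pairs of 96 reactions of this class counted, a gap moves by 0.4 kcal/mol in the median where a barrier moves by 4.6 kcal/mol (sizes alone), and by 0.7 kcal/mol or less in eight pairs of ten; where the gap is called at B3LYP-D3(BJ)/def2-SVP, in 42 pairs, the order holds at B3LYP-D3(BJ)/def2-TZVP in 38, turns in none and is too close to call in 4; this pair is one of those counted.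

If a further pair of this class is in question, the gap at B3LYP-D3(BJ)/def2-SVP carries over to B3LYP-D3(BJ)/def2-TZVP as it is, within 0.7 kcal/mol in eight cases of ten; a barrier by itself moves by 4.6 kcal/mol in the median, at least twice as far as a gap (0.4 kcal/mol); none of these numbers says how accurate either level is.

For this pair the gap's move is 0.1 kcal/mol: within the 0.7 kcal/mol that covers eight cases of ten; the pair's order holds: the cyclopropyl member has the lower barrier at B3LYP-D3(BJ)/def2-SVP and at B3LYP-D3(BJ)/def2-TZVP.

How often such an estimate holds was counted on some computed cases of the class; for further cases it may hold less often.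

The members are compared by their endo transition states, and the exo ones are left out.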